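Here is today's step: `C/[N:9]=[C:1](\C)[CH-:6][N+:7]#[C:2]C(F)(F)F>>C[n:9]1[c:1](C)[cH:6][n:7][c:2]1C(F)(F)F`. Look first at what you can read off the drawing: a trifluoromethyl group sits on C2, a methyl group sits on N9, and C1 carries another methyl group. As drawn, from left to right, this step is a ring closure of a C-imidoyl nitrile ylide to an imidazole. What is the left-hand molecule? It is an open chain of five heavy atoms in a row, running N9, C1, C6, N7, C2, with the two methyl groups and the trifluoromethyl group hanging from it. C2 is joined to N7 by a triple bond, and N9 is joined to C1 by a double bond. N7 carries a formal positive charge and C6 a formal negative charge. And the right-hand molecule? It is a neutral five-membered ring. Which bond is new? C2-N9 forms and closes the ring, and in the product C2 stands between N7 and N9. Which bond is gone? None of the links between atoms breaks. Write the ring with localised double bonds and you can see what becomes of the others: C1-N9 drops to a single bond, C6-C1 gains double-bond character, and C2-N7 goes from a triple to a double bond. The formal charges on C6 and N7 are gone on the product side. In this class one molecule becomes another; each reaction energy is the difference between the reactant and the product, each at its lowest located minimum: what the product side has, less what the reactant side has; a single level serves throughout, B3LYP-D3(BJ)/def2-SVP in the gas phase, for geometries and harmonic frequencies too; each species counts as an ideal gas at 1 atm, 298.15 K. This step has an electronic reaction energy of -64.7 kcal/mol; in free energy it stands at -59.8 kcal/mol: a correction of +4.9 kcal/mol. This correction is made of +2.0 kcal/mol in zero-point energy and thermal enthalpy and +2.9 kcal/mol in the entropy term. Class aside, over 14,077 computed steps in which one molecule becomes another, none larger than 26 non-hydrogen atoms, the median correction is 0.0 kcal/mol, four in five from -1.7 kcal/mol to +2.8 kcal/mol; for a step whose class is not counted, that gives: the electronic reaction energy as it stands, margin 2.8 kcal/mol. The 43 steps counted for this class have their median correction at +4.9 kcal/mol, and four in five of the corrections lie between +4.0 kcal/mol and +5.7 kcal/mol; the step told here stands inside that range. The class's rule gives a further step's reaction energy in free energy as its electronic reaction energy plus 4.9 kcal/mol, give or take 0.9 kcal/mol (how far that range reaches from its median); it is the correction's spread that the margin measures: how accurate the reaction energy is at this level is another matter. Here the rule by the count of molecules leaves -64.7 kcal/mol as it stands, and the calculation gives -59.8 kcal/mol: a gap of 4.9 kcal/mol, outside that rule's margin of 2.8 kcal/mol. The class's rule on this step: -64.7 kcal/mol plus 4.9 kcal/mol gives -59.8 kcal/mol, which is the computed value to the tenth; here the class's rule comes nearer.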